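I start from the drawing: `O=[S:2]1CCCC1.Clc1ccc([C:7](=[O:9])[O:4][OH:5])cc1>>O=[S:2]1(=[O:5])CCCC1.Clc1ccc([C:7]([OH:9])=[O:4])cc1`. One partner is a five-membered ring of four carbons and one sulfur. S2 carries one oxygen and two ring carbons. The other partner has a benzene ring with a chlorine on one end and C7 on the opposite end. C7 bears O9 as a carbonyl oxygen, and it also bears O4. O4 is joined to O5, and O5 carries H5.

The step drawn here, read from left to right, is an oxidation of a sulfoxide to a sulfone by a peracid.

Now I count the changes. S2-O5 forms. H5-O9 forms. O5-O4 breaks, and O5-H5 breaks. C7-O9 drops to a single bond, and O4-C7 rises to a double bond.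

All of this passes through one saddle point, and I want its height. How high is it? Does the number stay put when I change the kind of energy? Does it stay put when I change the level?

I fix my convention: the level is ωB97M-V/def2-TZVP//B3LYP-D3(BJ)/def2-SVP in the gas phase and the energies are given in electronic energy, unless something else is named; a barrier is counted from the complex of the two partners. I begin there, with a barrier of 20.8 kcal/mol in electronic energy above the complex of the two partners at ωB97M-V/def2-TZVP//B3LYP-D3(BJ)/def2-SVP in the gas phase.

Now the kinds of energy, one at a time. Zero-point energy is the vibrational energy a molecule keeps even in its lowest vibrational state. With that term in, I write down a barrier of 20.4 kcal/mol in electronic energy with zero-point energy above the complex of the two partners at ωB97M-V/def2-TZVP//B3LYP-D3(BJ)/def2-SVP in the gas phase. Enthalpy comes next, and I note a barrier of 19.7 kcal/mol in enthalpy above the complex of the two partners at ωB97M-V/def2-TZVP//B3LYP-D3(BJ)/def2-SVP in the gas phase. Then free energy, where I note a barrier of 23.6 kcal/mol in free energy (harmonic, 1 atm) above the complex of the two partners at ωB97M-V/def2-TZVP//B3LYP-D3(BJ)/def2-SVP in the gas phase.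

Now the low modes. I record a barrier of 22.1 kcal/mol in free energy (low modes after Grimme, 1 atm) above the complex of the two partners at ωB97M-V/def2-TZVP//B3LYP-D3(BJ)/def2-SVP in the gas phase.

The standard state is the last switch of this kind. I record a barrier of 23.6 kcal/mol in free energy (harmonic, 1 M) above the complex of the two partners at ωB97M-V/def2-TZVP//B3LYP-D3(BJ)/def2-SVP in the gas phase and a barrier of 22.1 kcal/mol in free energy (low modes after Grimme, 1 M) above the complex of the two partners at ωB97M-V/def2-TZVP//B3LYP-D3(BJ)/def2-SVP in the gas phase.

Next I hold the structures fixed and change the method. On the geometries optimised at B3LYP-D3(BJ)/def2-SVP, the saddle point's and those of the minima on both sides, the barrier in electronic energy above the complex of the two partners in the gas phase comes to 11.7 kcal/mol at B3LYP-D3(BJ)/def2-SVP, 10.2 kcal/mol at B3LYP-D3(BJ)/def2-TZVP, 23.3 kcal/mol at M06-2X/6-31G(d), 20.5 kcal/mol at ωB97X-D/def2-SVP and 20.8 kcal/mol at ωB97M-V/def2-TZVP.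

Each of these also has its shift against the method that made the geometries. I take them one by one. Set against B3LYP-D3(BJ)/def2-SVP, B3LYP-D3(BJ)/def2-TZVP//B3LYP-D3(BJ)/def2-SVP lowers the barrier, counted from the complex of the two partners, by 1.5 kcal/mol, both in electronic energy in the gas phase. Then, set against B3LYP-D3(BJ)/def2-SVP, M06-2X/6-31G(d)//B3LYP-D3(BJ)/def2-SVP raises the barrier, counted from the complex of the two partners, by 11.6 kcal/mol, both in electronic energy in the gas phase. And then, set against B3LYP-D3(BJ)/def2-SVP, ωB97X-D/def2-SVP//B3LYP-D3(BJ)/def2-SVP raises the barrier, counted from the complex of the two partners, by 8.8 kcal/mol, both in electronic energy in the gas phase.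

Last, the surroundings. I try two models of one solvent. Going from the gas phase to a conductor-like polarizable continuum model of acetonitrile at B3LYP-D3(BJ)/def2-SVP, in electronic energy, moves the barrier, counted from the complex of the two partners, by 0.1 kcal/mol, which counts as about the same, and going from the gas phase to the SMD (solvation model based on density) continuum model of acetonitrile at B3LYP-D3(BJ)/def2-SVP, in electronic energy, moves the barrier, counted from the complex of the two partners, by 0.2 kcal/mol, which counts as about the same.

Now two models of the other solvent. Going from the gas phase to a conductor-like polarizable continuum model of toluene at B3LYP-D3(BJ)/def2-SVP, in electronic energy, moves the barrier, counted from the complex of the two partners, by 0.0 kcal/mol, which counts as about the same, and going from the gas phase to the SMD (solvation model based on density) continuum model of toluene at B3LYP-D3(BJ)/def2-SVP, in electronic energy, moves the barrier, counted from the complex of the two partners, by 0.0 kcal/mol, which counts as about the same.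

Where does the step lead?

The path shows a reaction energy of -64.6 kcal/mol in electronic energy between the minima at the two ends of the path at B3LYP-D3(BJ)/def2-SVP in the gas phase.

It also shows a reaction energy of -79.4 kcal/mol in electronic energy between the minima at the two ends of the path at ωB97M-V/def2-TZVP//B3LYP-D3(BJ)/def2-SVP in the gas phase.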